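The structures as drawn, `CC(=O)OC[C:9](=[C:1]=[O:2])[C:3](C)=[O:8].C[CH:6]=[O:10]>>CC(=O)OC[C:9]1=[C:3](C)[O:8][C@@H:6](C)[O:10][C:1]1=[O:2]`, put an acetyl group and an acetoxymethyl group on C9, the carbon next to the ketene carbon C1, and a methyl group and a hydrogen on the aldehyde carbon C6. As drawn, from left to right, this step is a [4+2] cycloaddition of an alpha-oxoketene with a carbonyl compound to a 1,3-dioxin-4-one. The ketene `CC(=O)OC[C:9](=[C:1]=[O:2])[C:3](C)=[O:8]` contains a cumulated chain in which C9 is doubly bonded to C1 and C1 is doubly bonded to O2. C9 is also singly bonded to C3, the carbonyl carbon of the acetyl group, which bears a methyl group and is doubly bonded to O8. The acetoxymethyl group is attached to C9 through its methylene carbon, and no bond of its ester group changes. The other reactant, `C[CH:6]=[O:10]`, is acetaldehyde, with C6 doubly bonded to O10. Within the ketene, the atoms O8, C3, C9 and C1 form an unbranched chain, and its two ends, O8 and C1, are the atoms that take up the aldehyde. Two bonds form: O8-C6 forms between the acetyl oxygen and the aldehyde carbon, and C1-O10 forms between the ketene carbon and the aldehyde oxygen. C6-O10 drops to a single bond. O8-C3 drops to a single bond, C9-C1 drops to a single bond, and C3-C9 rises to a double bond. The product `CC(=O)OC[C:9]1=[C:3](C)[O:8][C@@H:6](C)[O:10][C:1]1=[O:2]` has a new six-membered ring made up of C1, C9, C3, O8, C6 and O10. C6 is now a stereocentre bearing a methyl group, a hydrogen and two ring oxygens, and C1 is the carbonyl carbon of a cyclic ester. Both barriers are electronic energies in the gas phase, counted from the separated molecules, on geometries from B3LYP-D3(BJ)/def2-SVP. The barrier of this step: 8.2 kcal/mol at M06-2X/def2-TZVP; 7.1 kcal/mol at ωB97M-V/def2-TZVP; the move, -1.1 kcal/mol. Eight of ten of the 67 steps of its class computed alike show a move between -2.1 kcal/mol and -0.9 kcal/mol, with a median of -1.4 kcal/mol: this step lies inside that span. What to allow for on a next step of this class computed alike: 0.7 kcal/mol around the barrier at M06-2X/def2-TZVP with the class's median added, as in eight of ten or more of these steps. This step's own sum, 6.8 kcal/mol, misses its barrier at ωB97M-V/def2-TZVP by 0.3 kcal/mol: within the allowance; without the median added the miss is 1.1 kcal/mol; this step is one of the 67 steps counted.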